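The bonds to be made and broken stand in `C[C@:1]1(C2CCC2)[CH:9]=[CH:7][CH2:2][S:5]1(=O)=O>>C/[C:1](C1CCC1)=[CH:9]/[CH:7]=[CH2:2].O=[S:5]=O`: C1-S5 and C2-S5 break, and no new connection between atoms is made. What changes among the carbons is bond order: C1-C9 and C7-C2 rise to double bonds, and C9-C7 drops to a single bond.

The reactant is a five-membered ring with a sulfonyl group in it. Going round from sulfur, S5 is bonded to C1, C1 to C9, C9 to C7 by the one ring double bond, C7 to C2, and C2 back to S5. C1 is quaternary and stereogenic: it bears the methyl group, the cyclobutyl group, S5 and C9. C2 is a methylene carbon, bonded to C7 and S5 apart from its hydrogens. The two carbon-sulfur bonds are therefore different bonds, one to a quaternary carbon and one to a methylene end. The methyl and cyclobutyl groups stand on no list of changing bonds: both stay on C1, and the four-membered ring of the cyclobutyl group is intact in the product.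

With both carbon-sulfur links cut, the four carbons C1, C9, C7 and C2 remain as an open chain, and S5 leaves with both of its oxygen atoms as sulfur dioxide. The one ring double bond gives way to two double bonds at the ends of that chain, and the product is a conjugated diene. The stereocentre at C1 is gone in the product, and the diene is drawn with the methyl group trans to C7 across C1-C9. The drawn ends give the net change and leave open the timing of the two cleavages. The next question is how high the saddle point between these two ends stands.

Energies are electronic, at B3LYP-D3(BJ)/def2-SVP; the barrier is counted from the minimum at the reactant end of the path; each number in a solvent rests on single points at the gas-phase geometries and is set against the gas phase; 0.5 kcal/mol or less counts as about the same. For the loss of sulfur dioxide from the ring, the calculation gives a barrier of 21.5 kcal/mol in the gas phase. With the conductor-like model, acetonitrile raises the barrier by 0.7 kcal/mol; toluene raises it by 0.4 kcal/mol: the second counts as about the same as in the gas phase. With SMD, acetonitrile raises the barrier by 0.5 kcal/mol; toluene raises it by 0.1 kcal/mol: both count as about the same as in the gas phase. Which of the two continuum models is used, the conductor-like one or SMD, moves the barrier by no more than 0.5 kcal/mol for either solvent. Charges are IAO charges. The labelled atoms are C1, C9, C7, C2 and S5, the ring atoms of the reactant as drawn; C1-S5 and C2-S5 break, C1-C9 and C7-C2 rise to double bonds, and C9-C7 drops to a single bond. Signs aside, the labelled atoms bear 0.60 e less charge at the transition state than at the reactant end of the path. In every 100 steps computed alike whose labelled atoms bear over 0.10 e less charge, signs aside, at the transition state, acetonitrile in the conductor-like model lowers the barrier in 31, raises it in 34 and leaves it about the same in 35: this step belongs to the 34 with the higher barrier; in SMD acetonitrile leaves this step's barrier about the same. B3LYP-D3(BJ)/def2-SVP puts this step's gas-phase barrier too low: on the same geometries ωB97M-V/def2-TZVP gives 35.8 kcal/mol.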